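The bonds to deal with stand in the drawing `CCC(=O)[C:2]1=[CH:1][O:4][C:5]1(C)C>>CCC(=O)[C:2]([CH:1]=[O:4])=[C:5](C)C`: O4-C5 breaks, C1-C2 drops to a single bond, O4-C1 rises to a double bond and C2-C5 rises to a double bond. That drawing is the propanoyl case. The starting material is a four-membered ring holding one oxygen and a carbon with two methyl groups, and opening it gives an open-chain aldehyde.

Now swap one group. The second substrate is `C[C:5]1(C)[O:4][CH:1]=[C:2]1c1ccccn1`, with 2-pyridyl where the propanoyl stood, and everything else in the molecule stays put. The group sits on C2. C2 keeps all its neighbours through the reaction, yet it is bonded to C5, one end of the bond that breaks, and it carries both C1-C2 and C2-C5. The change therefore sits directly on a reacting atom, right next to the break.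

Reading this as a synthetic chemist, I want to know three things. How high is the barrier to opening each ring? How far has O4-C5 stretched at the top of the climb with each group? And where does each reaction end up?

For the energies from here on, unless the sentence names something else, read every energy as electronic energy at ωB97M-V/def2-TZVP on geometries from B3LYP-D3(BJ)/def2-SVP in the gas phase and every barrier as measured from the reactant at its lowest located minimum. With the two substrates side by side, the calculation says that going from the propanoyl member to the 2-pyridyl member raises the barrier in electronic energy above the reactant at its lowest located minimum at ωB97M-V/def2-TZVP//B3LYP-D3(BJ)/def2-SVP in the gas phase by 3.5 kcal/mol, from 23.5 kcal/mol to 27.0 kcal/mol.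

Next comes the transition state of each member, taken through the one bond that breaks, O4-C5. How far a bond has gone needs a yardstick: bond orders are Wiberg bond orders in the IAO basis, at B3LYP-D3(BJ)/def2-SVP. For this bond, the two members are about the same in the O4-C5 distance and the share of its change in bond order that O4-C5 has made, all at the transition state.

Is the top of the climb close to the starting ring or to the open product? In the computed structures, the transition state is late in both members.

Now the end of the reaction. For the two open-chain products, the reaction energy in electronic energy between the reactant and the product, each at its lowest located minimum at ωB97M-V/def2-TZVP//B3LYP-D3(BJ)/def2-SVP in the gas phase for the 2-pyridyl member, -14.8 kcal/mol, is lower than that for the propanoyl member, -12.9 kcal/mol.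

The barriers can also be held against a second set of numbers, from the geometry calculation itself. There, the barrier in electronic energy above the reactant at its lowest located minimum at B3LYP-D3(BJ)/def2-SVP in the gas phase for the propanoyl member, 19.7 kcal/mol, is lower than that for the 2-pyridyl member, 22.8 kcal/mol.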